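Student: How far apart do two kinds of calculation put the barrier of this step, and what do I allow for on the next step of its kind?

Tutor: Start with the drawing, `[H]/N=C(/C[CH2:1][CH2:4][OH:6])[CH:3]=[O:5]>>[O:6]=[CH2:4].[H]/N=C1/C[CH2:1][CH:3]1[OH:5]`, and with the groups it puts at the reacting atoms: a hydroxyl group at one end of an open chain and an aldehyde group at the other. Sorted by what happens to the bonds, this step stands with steps that start from one molecule, from two public data sets, recomputed alike, in which likewise a carbon-carbon bond forms, a hydrogen-oxygen bond forms, a carbon-carbon bond breaks, a hydrogen-oxygen bond breaks, a carbon-oxygen single bond becomes a double bond and a carbon-oxygen double bond becomes a single bond. In the steps of one class the same bonds change and the same ones share an atom; the members have at most 10 non-hydrogen atoms. The aldehyde carbon C3 bears one hydrogen, is double-bonded to O5 and stands directly on an imine carbon, whose nitrogen carries a hydrogen. From that imine carbon a chain of three methylene groups runs out. C1 is the second of these, and C4, the third, bears O6, with H6 on O6. The C4-C1 bond breaks and the O6-H6 bond breaks. The C1-C3 bond forms, and the O5-H6 bond forms. C3-O5 drops to a single bond and C4-O6 rises to a double bond. At the saddle point the reacting atoms form a ring of six atoms: C1, C3, O5, H6, O6 and C4. Two molecules result. C4 and O6 make up formaldehyde, `C=O`. The other product, `[H]/N=C1/C[CH2:1][CH:3]1[OH:5]`, has a new four-membered carbon ring, and C3 in that ring now bears a hydroxyl group and one hydrogen. On geometries from B3LYP-D3(BJ)/def2-SVP throughout: electronic energies in the gas phase, with barriers from the minimum at the reactant end of the path. From M06-2X/def2-TZVP to ωB97M-V/def2-TZVP this step's barrier goes from 76.1 kcal/mol to 77.2 kcal/mol: by +1.1 kcal/mol. Eight of ten of the 178 steps of its class computed alike show a move between -0.5 kcal/mol and +2.2 kcal/mol, with a median of +0.4 kcal/mol: this step lies inside that span. A small median move, +0.4 kcal/mol: the allowance is what to mind; what carries over to a next step computed alike is the barrier at M06-2X/def2-TZVP plus the class's median, with an allowance of 1.8 kcal/mol, as an estimate of the barrier at ωB97M-V/def2-TZVP: of the steps counted, eight of ten or more bear that out. This step's own barriers, 76.1 kcal/mol at M06-2X/def2-TZVP and 77.2 kcal/mol at ωB97M-V/def2-TZVP, differ by 1.1 kcal/mol; the class's median added gives a sum of 76.5 kcal/mol, 0.7 kcal/mol away: within the allowance. This step is one of the 178 steps counted.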